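`O=[C:9]1[CH2:4][C@:6](c2ccccc2Cl)(C(F)(F)F)[O:2]1`

The bonds at stake are C4-C9 and C6-O2, and the drawing to read them from is `O=[C:9]1[CH2:4][C@:6](c2ccccc2Cl)(C(F)(F)F)[O:2]1>>O=[C:9]=[O:2].FC(F)(F)[C:6](c1ccccc1Cl)=[CH2:4]`. The step drawn here, read from left to right, is a loss of carbon dioxide from a beta-lactone ([2+2] cycloreversion to an alkene).

The reactant is one molecule, built on a four-membered ring of three carbons and one oxygen. C9 is the carbonyl carbon of the lactone: it has a double bond to an oxygen outside the ring, a single bond to the ring oxygen O2 and a single bond to C4. C4 is a methylene carbon with two hydrogens, and it stands between C9 and C6. C6 is bonded to C4 and O2 and carries no hydrogen; its other two bonds go to a trifluoromethyl group and to a benzene ring with a chlorine on the carbon next to the point of attachment. The drawing gives C6 a defined configuration.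

The product side has two separate molecules. C4-C9 breaks, and C6-O2 breaks. O2-C9 rises to a double bond, and C4-C6 rises to a double bond. The product side joins no pair of atoms that was apart in the reactant. One product is carbon dioxide, with C9 in the middle, double-bonded to O2 and to the carbonyl oxygen of the reactant. The other is an alkene: C4 is its methylene end, and C6, at the other end, carries the trifluoromethyl group and the chlorinated benzene ring. In this alkene C6 has three neighbours, and the drawing marks no configuration there.

Both levels are run on one set of geometries, from B3LYP-D3(BJ)/def2-SVP; the energies are electronic, in the gas phase; a reaction energy is the difference between the separate, relaxed molecules of the two sides. This step's reaction energy is -13.4 kcal/mol at B3LYP/def2-SVP and -8.8 kcal/mol at B3LYP-D3(BJ)/def2-SVP; the shift is +4.6 kcal/mol. Over 172 counted steps of this class, the median shift is +4.2 kcal/mol, with eight of ten between +3.4 kcal/mol and +4.8 kcal/mol; this step, one of those counted, lies inside that span. With a further step of this class in hand, the estimate of the reaction energy at B3LYP-D3(BJ)/def2-SVP is the value at B3LYP/def2-SVP plus 4.2 kcal/mol, allowing 0.8 kcal/mol, as far as that span reaches from the median; that margin is on the change of level alone. For this step the rule yields -13.4 kcal/mol plus 4.2 kcal/mol, that is -9.2 kcal/mol; at B3LYP-D3(BJ)/def2-SVP the calculation gives -8.8 kcal/mol; the difference, 0.4 kcal/mol, is inside the margin.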